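`C/[N:1]=[C:9](\c1cc(F)cc(F)c1)[O:8][c:4]1ccccc1`

You have two bonds to look at in this step: C4-N1 has to be made, and C4-O8 has to be broken. Read them off the drawing: `C/[N:1]=[C:9](\c1cc(F)cc(F)c1)[O:8][c:4]1ccccc1>>C[N:1]([C:9](c1cc(F)cc(F)c1)=[O:8])[c:4]1ccccc1`. The step drawn here, read from left to right, is a Chapman rearrangement.

What do you have on the left? An imidate. C9 carries a double bond to N1, a single bond to O8 and a difluorophenyl ring, whose two fluorines both stand meta to the ring carbon attached to C9. N1 carries a methyl group beside its double bond to C9. O8 links C9 to C4, and C4 is the ipso carbon of a phenyl ring with no substituent on it. And on the right? An amide. N1 has three carbon partners there: the methyl carbon, C9 and C4. C9 is the carbonyl carbon, with O8 as its oxygen and the difluorophenyl ring as its remaining substituent.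

Which atom changes partner? C4 passes from O8 to N1, and its phenyl ring goes with it. O8 and N1 are the two atoms bonded to C9 that trade this partner between them, one on each side of the drawing. What happens between those atoms and C9? O8-C9 rises to a double bond, and C9-N1 drops to a single bond. How do the formal charges look? You find none on any atom, on either side.

Only the level of the energy changes: the geometries are those of B3LYP-D3(BJ)/def2-SVP; reaction energies are differences between the reactant and the product, each at its lowest located minimum; the energies are electronic, in the gas phase. This step's reaction energy is -22.4 kcal/mol at B3LYP-D3(BJ)/def2-SVP and -21.0 kcal/mol at B3LYP-D3(BJ)/def2-TZVP, a shift of +1.4 kcal/mol. Within the class, over 151 counted steps, the same change of level shifts the reaction energy by +1.0 kcal/mol in the median, by +0.2 kcal/mol to +1.6 kcal/mol in eight of ten; among those counted, this step lies inside that span. As to a further step of the class, the estimate of the reaction energy at B3LYP-D3(BJ)/def2-TZVP is the value at B3LYP-D3(BJ)/def2-SVP plus 1.0 kcal/mol, usually to within 0.8 kcal/mol, as far as that span reaches from the median; it is the shift's spread that the margin measures: how near either level comes to the true value is another matter. For this step the rule yields -22.4 kcal/mol plus 1.0 kcal/mol, that is -21.4 kcal/mol, against -21.0 kcal/mol at B3LYP-D3(BJ)/def2-TZVP, a gap of 0.4 kcal/mol, inside the margin.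

How often such an estimate holds was counted on some computed cases of the class; for further cases it may hold less often.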